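Trust nothing yet but the drawing. The step as drawn is `Clc1ccccc1[C:1]#[N+:7][O-:9].C[C:2]#[C:8]CO>>C[c:2]1[o:9][n:7][c:1](-c2ccccc2Cl)[c:8]1CO`. C1 carries a benzene ring, and the ring carbon next to that point of attachment bears a chlorine. C1 is bonded to N7 and N7 to O9; the formal positive charge sits on N7 and the formal negative charge on O9. The other partner is a short chain built around a triple bond between C2 and C8. C2 carries a methyl group. C8 carries a hydroxymethyl group, whose oxygen stands one carbon away from the triple bond. Two bonds form, C1-C8 and O9-C2, and neither of them exists on the left of the arrow. The right of the arrow shows a five-membered ring. The groups stay where they were: the benzene ring on C1, the methyl group on C2, the hydroxymethyl group on C8. As drawn, from left to right, this step is a 1,3-dipolar cycloaddition of a nitrile oxide to an alkyne.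

That much the drawing can vouch for. The rest needs numbers, and the numbers need their terms. What follows is electronic energy at B3LYP-D3(BJ)/def2-SVP in the gas phase, with each barrier counted from the complex of the two partners, wherever nothing else is named. By bond order is meant the Wiberg bond order in the IAO basis.

Take the atoms of the two new bonds, C1 with C8 and O9 with C2. What separates them on the reactant side of the path? 2% into the stretch of the path in which the bonds change, the electronic energy at B3LYP-D3(BJ)/def2-SVP in the gas phase stands at 14.0 kcal/mol above the complex of the two partners; C1-C8 is 2.51 Å long (bond order 0.07), O9-C2 is 2.52 Å long (0.06).

Where, then, is the transition state itself? The transition state lies at 24% of the stretch of the path in which the bonds change.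

How high does it stand? The calculation gives an 18.2 kcal/mol barrier in electronic energy above the complex of the two partners at B3LYP-D3(BJ)/def2-SVP in the gas phase. Beside it stands a 20.2 kcal/mol barrier in electronic energy above the complex of the two partners at ωB97M-V/def2-TZVP//B3LYP-D3(BJ)/def2-SVP in the gas phase.

Is a transition state in that place early or late, once the bond orders are asked? Early or late is judged here by the bond orders: on average the two forming bonds have come 19% of their way at the transition state (early under 40%, late over 60%), which makes it early; the place on the way, in per cent of the stretch, is a second measure. Along the path the bonds change in one stage.

Back to the atoms themselves, since a claim about the saddle point says nothing of what lies past it. What do C1-C8 and O9-C2 show on the far side of the transition state? 49% into the stretch of the path in which the bonds change, the electronic energy at B3LYP-D3(BJ)/def2-SVP in the gas phase stands at 6.4 kcal/mol above the complex of the two partners; C1-C8 is 1.89 Å long (bond order 0.67), O9-C2 is 2.06 Å long (0.49). The path goes on beyond the point at 49% of that stretch: the energy there is still 80.2 kcal/mol above the minimum at the product end of the path. For the whole step the calculation finds a reaction energy that comes to -73.8 kcal/mol in electronic energy between the minima at the two ends of the path at B3LYP-D3(BJ)/def2-SVP in the gas phase.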